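The forecaster's first thought went straight to the alkene in the reaction on the board, `O=[N+]([O-])c1ccc([N:3]=[N+:2]=[N-:4])cc1.N#C[C:7](C#N)=[CH2:9]>>N#C[C:7]1(C#N)[N:4]=[N:2][N:3](c2ccc([N+](=O)[O-])cc2)[CH2:9]1`. The step drawn here, read from left to right, is a 1,3-dipolar cycloaddition of an azide to an alkene. Partner A is `[N-:4]=[N+:2]=[N:3]c1ccc([N+](=O)[O-])cc1`, which bears N2, N3 and N4, and partner B is `[CH2:9]=[C:7](C#N)C#N`, which bears C7 and C9. Read the drawing with me before we go on. N3 carries the aryl ring with its nitro group, and N4 is the terminal nitrogen. C7 carries the two cyano groups, and C9 is the bare methylene end. Two bonds form, N3-C9 and N4-C7. The product is a five-membered ring.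

What did the forecaster make of this? It reasoned that the two cyano groups would pull electron density off the double bond. It thought C9 would be the electrophilic site for the nucleophilic end of the dipole. It reasoned that N3 would carry the largest share of the donating orbital of the dipole. You would then expect N3-C9 to be the tighter contact at the saddle point. The forecaster expected N4-C7 to stay long and thought the two cyano groups would stabilise negative charge developing on C7.

And the barrier? The forecaster reasoned that the nitro group would weaken the donating ability of the dipole. It judged that the reactive alkene would still keep the electronic part in check. It reasoned that two separated molecules would lose translational and rotational freedom on meeting, and it expected that loss to add to the free energy of activation. What about the look of the transition state? The forecaster concluded that the transition state would be early, with one bond partly formed and the other barely begun.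

Now open the calculation and begin with the geometry. Along the path the bonds change in one stage. The optimised saddle point has an N3-C9 distance of 1.94 Å at the transition state. The forecast of 2.05 Å for N3-C9 turned out 0.11 Å too long, which counts as a hit. And the other new contact? The same structure shows an N4-C7 distance of 2.36 Å. The forecast of 2.55 Å for N4-C7 turned out 0.19 Å too long. Where do these two atom pairs end up? The path closes with an N3-C9 distance of 1.46 Å at the product end of the path and an N4-C7 distance of 1.53 Å.

Now a word on terms: by bond order is meant the Wiberg bond order in the IAO basis, by charge the IAO charge, at B3LYP-D3(BJ)/def2-SVP. With that settled, how far have the two new bonds come? The saddle point carries an N3-C9 bond order of 0.45 at the transition state and an N4-C7 bond order of 0.25. Alongside them stand a C9-C7 bond order of 1.38 and an N4-N2 bond order of 2.20. N3-C9 has covered 47% of the way to its product bond order, and N4-C7 has covered 27% of the way to its product bond order. The two forming bonds have made 37% of their change in bond order on average. The blind forecast that the transition state would be early holds: the saddle point is early. How much charge has crossed between the molecules by then? Partner A has given up 0.12 e of charge at the transition state, and partner B has taken up 0.12 e of charge at the transition state.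

Let us turn to energies, and you need the convention for them: unless the sentence names something else, read every energy as free energy (low modes after Grimme, 1 atm) at ωB97M-V/def2-TZVP on geometries from B3LYP-D3(BJ)/def2-SVP in the gas phase and every barrier as measured from the separated molecules. Begin with the frontier orbitals. Partner A has the HOMO of partner A at -7.1 eV at B3LYP-D3(BJ)/def2-SVP and the LUMO of partner A at -2.7 eV at B3LYP-D3(BJ)/def2-SVP. Partner B has the HOMO of partner B at -8.6 eV at B3LYP-D3(BJ)/def2-SVP and the LUMO of partner B at -3.0 eV at B3LYP-D3(BJ)/def2-SVP. Pair them across the two molecules and you get this: the gap from the HOMO of partner A to the LUMO of partner B at B3LYP-D3(BJ)/def2-SVP, 4.1 eV, is smaller than the gap from the HOMO of partner B to the LUMO of partner A at B3LYP-D3(BJ)/def2-SVP, 5.9 eV.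

What does it cost to bring each partner into its saddle-point shape? The electronic distortion energy of partner B at B3LYP-D3(BJ)/def2-SVP in the gas phase, 8.5 kcal/mol, is smaller than that of partner A, 17.1 kcal/mol. Opposite that cost stands an electronic interaction energy of -13.0 kcal/mol between the two distorted partners at the transition state at B3LYP-D3(BJ)/def2-SVP in the gas phase.

Where does the whole step land? Between its two sides lies a reaction energy that comes to -2.8 kcal/mol between the separate, relaxed molecules of the two sides, in free energy (low modes after Grimme, 1 atm) at ωB97M-V/def2-TZVP//B3LYP-D3(BJ)/def2-SVP in the gas phase. And how high is the climb? The calculation first offers a barrier of 12.5 kcal/mol above the separated molecules, in electronic energy at B3LYP-D3(BJ)/def2-SVP in the gas phase. The climb you came for is a barrier of 31.5 kcal/mol above the separated molecules, in free energy (low modes after Grimme, 1 atm) at ωB97M-V/def2-TZVP//B3LYP-D3(BJ)/def2-SVP in the gas phase. The blind forecast of 26.0 kcal/mol for the barrier in free energy (low modes after Grimme, 1 atm) above the separated molecules at ωB97M-V/def2-TZVP//B3LYP-D3(BJ)/def2-SVP in the gas phase turned out 5.5 kcal/mol too low.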